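Two bonds break and one forms in `N#C[C@H:3]([CH2:4]C(F)(F)F)[O:6][CH:8]=[O:9]>>N#C/[CH:3]=[CH:4]\C(F)(F)F.[O:6]=[CH:8][OH:9]`: H4-O9 forms, H4-C4 breaks and C3-O6 breaks.

What else changes in the drawing? C4-C3 rises to a double bond, between the carbon that carries the trifluoromethyl group and the carbon that carries the cyano group. O6-C8 rises to a double bond and C8-O9 drops to a single bond. The two oxygens thus trade roles: O9, drawn as the carbonyl oxygen of the ester, takes up H4, and O6, drawn as the ester oxygen, becomes the carbonyl oxygen of the acid.

The step drawn here, read from left to right, is an ester pyrolysis (syn elimination of an acid from a carboxylic or carbonic ester).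

Where do the structures come from? The saddle point and the minima on both sides were optimised at B3LYP-D3(BJ)/def2-SVP in gas phase. At the saddle point the reacting atoms H4, C4, C3, O6, C8 and O9 form a ring of six atoms. Every other level named here is a single point on those geometries.

Three questions stay open. How high is the barrier at the geometry's own level? What do the other levels give on the same structures? How far does each of their barriers lie from the geometry's own?

The height comes now. Unless something else is named, barriers are counted from the reactant at its lowest located minimum and given in electronic energy, in the gas phase, at B3LYP-D3(BJ)/def2-SVP. The step has a barrier of 47.6 kcal/mol in electronic energy above the reactant at its lowest located minimum at B3LYP-D3(BJ)/def2-SVP in the gas phase.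

What do the other levels give? The same structures, with the dispersion term left off, carry a barrier of 48.4 kcal/mol in electronic energy above the reactant at its lowest located minimum at B3LYP/def2-SVP//B3LYP-D3(BJ)/def2-SVP in the gas phase. Two levels share one functional and differ in basis set. The first of this pair gives a barrier of 54.9 kcal/mol in electronic energy above the reactant at its lowest located minimum at M06-2X/6-311+G(d,p)//B3LYP-D3(BJ)/def2-SVP in the gas phase. The second gives a barrier of 54.8 kcal/mol in electronic energy above the reactant at its lowest located minimum at M06-2X/def2-TZVP//B3LYP-D3(BJ)/def2-SVP in the gas phase. The last level brings a barrier of 52.6 kcal/mol in electronic energy above the reactant at its lowest located minimum at ωB97X-D/def2-SVP//B3LYP-D3(BJ)/def2-SVP in the gas phase.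

What separates the two ends of the step, taken as separate molecules? The geometry's own level has an 18.5 kcal/mol reaction energy in electronic energy between the separate, relaxed molecules of the two sides at B3LYP-D3(BJ)/def2-SVP in the gas phase. In the same order of levels, next stands a 14.5 kcal/mol reaction energy in electronic energy between the separate, relaxed molecules of the two sides at B3LYP/def2-SVP//B3LYP-D3(BJ)/def2-SVP in the gas phase. Then comes a 17.7 kcal/mol reaction energy in electronic energy between the separate, relaxed molecules of the two sides at M06-2X/6-311+G(d,p)//B3LYP-D3(BJ)/def2-SVP in the gas phase. The pair is completed by a 17.1 kcal/mol reaction energy in electronic energy between the separate, relaxed molecules of the two sides at M06-2X/def2-TZVP//B3LYP-D3(BJ)/def2-SVP in the gas phase. The last entry is a 20.8 kcal/mol reaction energy in electronic energy between the separate, relaxed molecules of the two sides at ωB97X-D/def2-SVP//B3LYP-D3(BJ)/def2-SVP in the gas phase.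

Now the distance of each barrier from the geometry's own level. At B3LYP-D3(BJ)/def2-SVP, in electronic energy, the D3(BJ) dispersion term moves the barrier, counted from the reactant at its lowest located minimum, by 0.8 kcal/mol: the two values count as about the same. Of the pair that differ in basis set, going from B3LYP-D3(BJ)/def2-SVP to M06-2X/6-311+G(d,p)//B3LYP-D3(BJ)/def2-SVP, in electronic energy in the gas phase, raises the barrier, counted from the reactant at its lowest located minimum, by 7.3 kcal/mol. For its partner, going from B3LYP-D3(BJ)/def2-SVP to M06-2X/def2-TZVP//B3LYP-D3(BJ)/def2-SVP, in electronic energy in the gas phase, raises the barrier, counted from the reactant at its lowest located minimum, by 7.2 kcal/mol. Last, going from B3LYP-D3(BJ)/def2-SVP to ωB97X-D/def2-SVP//B3LYP-D3(BJ)/def2-SVP, in electronic energy in the gas phase, raises the barrier, counted from the reactant at its lowest located minimum, by 5.0 kcal/mol.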